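How does the step `O=[C:7]1[C@H:9]2[C@H](Br)C[C@H:1]([CH:3]=[CH:6]2)[O:5]1>>O=[C:7]=[O:5].Br[C@@H]1C[CH:1]=[CH:3][CH:6]=[CH:9]1` run, bond by bond, and how high is its barrier?

C7 is a carbonyl carbon: it carries the doubly bonded oxygen, and it is joined to O5 and to C9. O5 is joined to C1, so the lactone bridge spans C1 and C9. C9 stands next to the carbon that bears the bromine, C1 stands next to the methylene group, and C6 and C3 of the drawn double bond link C9 to C1. Two bonds break, C9-C7 and C1-O5. Carbon dioxide leaves as `O=[C:7]=[O:5]`, and the six-membered ring remains as the diene `Br[C@H]1[CH:9]=[CH:6][CH:3]=[CH:1]C1`. C9-C6 and C3-C1 each rise to a double bond, C6-C3 drops to a single bond, and O5-C7 rises to a double bond. The step drawn here, read from left to right, is a retro-Diels-Alder loss of carbon dioxide from the bicyclic adduct of a 2-pyrone and an alkene.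

From these structures the forecaster reasoned that a very stable small molecule would leave and a conjugated diene would form. The transition state should therefore come early. The forecaster expected the two bonds to break out of step. It reasoned that C1-O5 should lengthen first and stand further along at the transition state. The forecaster argued that an ester-type carbon-oxygen bond should be weaker than C9-C7. It thought that breaking C1-O5 first would put negative charge on an oxygen stabilised by the adjacent carbonyl, while breaking C9-C7 first would leave a less stabilised centre. Even so, the step should run in one stage through a single transition state. The forecaster argued that forming carbon dioxide should ease the barrier and that breaking two sigma bonds should still make it costly.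

Now the path itself. Unless something else is named, barriers are counted from the minimum at the reactant end of the path and given in electronic energy, in the gas phase, at B3LYP-D3(BJ)/def2-SVP. The bond orders are of Wiberg's kind, in the IAO basis. The bonds to watch on the climb are C1-O5 and C9-C7: the point at 26% of the stretch of the path in which the bonds change has an electronic energy at B3LYP-D3(BJ)/def2-SVP in the gas phase of 22.4 kcal/mol above the minimum at the reactant end of the path, with 1.60 Å for C9-C7 (bond order 0.84), 1.92 Å for C1-O5 (0.60).

Where does the transition state lie? The transition state lies at 50% of the stretch of the path in which the bonds change. The blind forecast that the transition state would be early does not hold: at the transition state the two breaking bonds stand, on average, at 53% of their change in bond order; under 40% counts as early and over 60% as late, so it is central; the per cent of the stretch measures something else, the place on the way.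

How high is the barrier there? The calculation gives a barrier of 37.7 kcal/mol at ωB97M-V/def2-TZVP//B3LYP-D3(BJ)/def2-SVP in the gas phase, in electronic energy, above the minimum at the reactant end of the path. Beside it stands a barrier of 30.6 kcal/mol at B3LYP-D3(BJ)/def2-SVP in the gas phase, in electronic energy, above the minimum at the reactant end of the path. The blind forecast of 32.0 kcal/mol for the barrier in electronic energy above the minimum at the reactant end of the path at B3LYP-D3(BJ)/def2-SVP in the gas phase proved 1.4 kcal/mol too high, which counts as a hit.

In which sequence do C1-O5 and C9-C7 change? The blind forecast that C1-O5 would change before C9-C7 along the path holds: along the path C1-O5 changes before C9-C7. C1-O5 reaches half of its change at 38% of the stretch of the path in which the bonds change, and C9-C7 reaches half of its change at 58% of that stretch. Turning to the shape of the path, the blind forecast that the path would run in one stage holds: along the path the bonds change in one stage.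

For C9-C7 and C1-O5 on the descent, the point at 98% of the stretch of the path in which the bonds change has an electronic energy at B3LYP-D3(BJ)/def2-SVP in the gas phase of 8.6 kcal/mol above the minimum at the reactant end of the path, with 2.38 Å for C9-C7 (bond order 0.08), 2.53 Å for C1-O5 (0.02). The path goes on beyond the point at 98% of that stretch: the energy there is still 20.6 kcal/mol above the minimum at the product end of the path. Overall the step has a -12.0 kcal/mol reaction energy at B3LYP-D3(BJ)/def2-SVP in the gas phase, in electronic energy, between the minima at the two ends of the path.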